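A: Seeing the structures, the forecaster thought of an acetyl group sliding from oxygen to carbon. The reactant is `[CH2:8]=[C:7](N)N[O:4][C:3](C)=O` and the product is `CC(=O)CC1(N)NO1`.

B: Read me the bonds off the drawing.

A: C3-O4 breaks, which frees the acyl carbon from the oxygen. C3-C8 forms at the methylene end. C7-O4 forms and closes a ring of three atoms made of carbon, nitrogen and oxygen. C7-C8 drops to a single bond.

B: And the reacting atoms?

A: C3, O4, C7 and C8 make a ring of four atoms at the saddle point.

B: What did the forecaster make of the height of the climb?

A: The forecaster reasoned that C8 should be able to attack C3, since the two nitrogen atoms would push electron density toward it. It reasoned that the amino group on C7 would steady the positive character growing there. Against that, the forecaster judged that the small ring with its nitrogen-oxygen link would make the product costly. It thought that making one bond, breaking another and closing a ring in a single saddle point would demand an awkward arrangement. The forecaster concluded that the barrier should lie above what pericyclic reactions usually show.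

B: And the look of the saddle point?

A: The forecaster argued that a step with a costly product should have a late transition state. It expected the new carbon-carbon bond to be substantially made by then, and it expected the ester carbon-oxygen bond to be stretched to about the same distance.

B: Then take the geometry before the energy. Where does the new carbon-carbon bond stand?

A: The calculation gives C3-C8 at 1.80 Å at the transition state, and the same bond ends as C3-C8 at 1.52 Å at the product end of the path. On this length, the blind forecast of 2.05 Å for C3-C8 at the transition state is 0.25 Å longer than the calculated value.

B: And the ester bond that has to go?

A: It starts as C3-O4 at 1.36 Å at the reactant end of the path, and the calculation finds C3-O4 at 1.70 Å at the transition state. On this length, the forecast of 1.95 Å for C3-O4 is 0.25 Å longer than the calculated value.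

B: That leaves the ring closure.

A: The calculation puts C7-O4 at 2.04 Å, against C7-O4 at 1.42 Å at the product end of the path. Side by side, C3-O4 at the transition state, 1.70 Å, is shorter than C7-O4, 2.04 Å.

B: Distances are one measure. How far have the bonds come in bond order?

A: A word on the measure: bond orders are Wiberg bond orders in the IAO basis and charges are IAO charges, at B3LYP-D3(BJ)/def2-SVP. By that count C3-C8 has made 64% of its change in bond order at the transition state, and C3-O4 has made 48% of its change in bond order. For the ring closure, C7-O4 has made 15% of its change in bond order.

B: Does the closure come as a separate event?

A: According to the calculation, the path runs in one stage. Within it, along the path C7-O4 lags behind C3-C8, and along the path C7-O4 lags behind C3-O4.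

B: And the three bonds as an average?

A: In the calculation the three forming and breaking bonds have made 43% of their change in bond order on average at the transition state, with a synchronicity of 0.68 at the transition state. On the position of the saddle point, the blind forecast that the transition state would be late does not hold: this is a central transition state.

B: Do the charges on the oxygen and on C7 move along the way?

A: For the oxygen the calculation gives a charge of -0.27 e on O4 at the reactant end of the path and a charge of -0.41 e on O4 at the transition state. For C7 it gives a charge of 0.22 e on C7 at the reactant end of the path and a charge of 0.35 e on C7 at the transition state.

B: Now the energies. What is the convention?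

A: For all that comes next, barriers are counted from the minimum at the reactant end of the path; unless something else is named they are given in electronic energy, in the gas phase, at ωB97M-V/def2-TZVP//B3LYP-D3(BJ)/def2-SVP.

B: Where does the product end lie?

A: The calculation yields a reaction energy in electronic energy between the minima at the two ends of the path at ωB97M-V/def2-TZVP//B3LYP-D3(BJ)/def2-SVP in the gas phase that comes to 10.6 kcal/mol.

B: How high is the barrier at the other two levels?

A: One calculation gives a 49.4 kcal/mol barrier in electronic energy above the minimum at the reactant end of the path at B3LYP-D3(BJ)/def2-SVP in the gas phase. Another gives a 51.3 kcal/mol barrier in electronic energy above the minimum at the reactant end of the path at M06-2X/def2-TZVP//B3LYP-D3(BJ)/def2-SVP in the gas phase.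

B: And the reference value?

A: There the calculation gives a 48.8 kcal/mol barrier in electronic energy above the minimum at the reactant end of the path at ωB97M-V/def2-TZVP//B3LYP-D3(BJ)/def2-SVP in the gas phase. On the barrier, the blind forecast of 45.0 kcal/mol for the barrier in electronic energy above the minimum at the reactant end of the path at ωB97M-V/def2-TZVP//B3LYP-D3(BJ)/def2-SVP in the gas phase lies 3.8 kcal/mol under the calculated value.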